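In `C1CC1/[CH:7]=[CH:6]/[CH:2]=[CH2:3].O=C[C:4](F)=[CH2:9]>>O=C[C@:4]1(F)[CH2:3][CH:2]=[CH:6][C@@H:7](C2CC2)[CH2:9]1`, a cyclopropyl group sits on C7, C3 is an unsubstituted methylene end, and the diene chain runs C3, C2, C6, C7. On the other molecule, C4 carries a fluorine atom and a formyl group, and C9 is a methylene end. The step drawn here, read from left to right, is a Diels-Alder reaction. Two bonds form, C3-C4 and C7-C9, and a ring of six atoms closes. C2-C6 rises to a double bond, while C3-C2, C6-C7 and C4-C9 each drop to a single bond. The transition state taken here is exo, with the formyl C=O s-cis to the C4-C9 double bond. The forecaster judged the fluoro aldehyde to be moderately activated and the diene to carry a donor, and it reasoned that this pairing should fix the barrier. The forecaster reasoned that the reaction energy should be negative since two pi bonds are exchanged for two sigma bonds, and it expected the fluorine on the quaternary carbon to temper the gain slightly.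

For the height of the barrier, energies are given in electronic energy at ωB97M-V/def2-TZVP//B3LYP-D3(BJ)/def2-SVP in the gas phase and a barrier is counted from the separated molecules, unless something else is named. The calculation gives a barrier of 17.3 kcal/mol in electronic energy above the separated molecules at ωB97M-V/def2-TZVP//B3LYP-D3(BJ)/def2-SVP in the gas phase. The blind forecast of 16.0 kcal/mol for the barrier in electronic energy above the separated molecules at ωB97M-V/def2-TZVP//B3LYP-D3(BJ)/def2-SVP in the gas phase lies 1.3 kcal/mol under the calculated value and counts as a hit. The separated molecules are one starting point for the count, and the complex of the two partners is another. Counted from that complex, the saddle point has a barrier of 18.9 kcal/mol in electronic energy above the complex of the two partners at ωB97M-V/def2-TZVP//B3LYP-D3(BJ)/def2-SVP in the gas phase. The gap between the two zeros can be read on the geometry's own level too. Counted from the complex of the two partners the barrier in electronic energy at B3LYP-D3(BJ)/def2-SVP in the gas phase is 3.6 kcal/mol higher than counted from the separated molecules. Keep basis-set superposition in mind: with a double-zeta basis, partners that sit close use each other's basis functions, so the complex and the saddle point both come out a few kcal/mol too low relative to the separated molecules.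

Now the method changes while the structures stay. Level after level on the same structures (the saddle point and the minima on both sides, from B3LYP-D3(BJ)/def2-SVP), the barrier in electronic energy above the separated molecules in the gas phase reads 11.1 kcal/mol at B3LYP-D3(BJ)/def2-SVP, 10.7 kcal/mol at B3LYP-D3(BJ)/6-31G(d), 14.4 kcal/mol at B3LYP-D3(BJ)/def2-TZVP, 15.1 kcal/mol at ωB97X-D/def2-SVP and 17.3 kcal/mol at ωB97M-V/def2-TZVP. Two other basis sets come next. With B3LYP-D3(BJ)/def2-SVP as the reference, B3LYP-D3(BJ)/6-31G(d)//B3LYP-D3(BJ)/def2-SVP moves the barrier, counted from the separated molecules, by no more than 0.4 kcal/mol, in electronic energy in the gas phase: the two values count as about the same. With B3LYP-D3(BJ)/def2-SVP as the reference, B3LYP-D3(BJ)/def2-TZVP//B3LYP-D3(BJ)/def2-SVP gives a barrier, counted from the separated molecules, that is 3.3 kcal/mol higher, in electronic energy in the gas phase. A change of functional keeps the basis. With B3LYP-D3(BJ)/def2-SVP as the reference, ωB97X-D/def2-SVP//B3LYP-D3(BJ)/def2-SVP gives a barrier, counted from the separated molecules, that is 4.0 kcal/mol higher, in electronic energy in the gas phase. Four continuum solvent models come last. The barrier, counted from the separated molecules, moves by 0.3 kcal/mol on the way from the gas phase into a conductor-like polarizable continuum model of acetonitrile, at B3LYP-D3(BJ)/def2-SVP, in electronic energy: the two values count as about the same; the barrier, counted from the separated molecules, moves by 0.4 kcal/mol on the way from the gas phase into the SMD (solvation model based on density) continuum model of acetonitrile, at B3LYP-D3(BJ)/def2-SVP, in electronic energy: the two values count as about the same. The other solvent gives its own pair of shifts. The barrier, counted from the separated molecules, moves by 0.1 kcal/mol on the way from the gas phase into a conductor-like polarizable continuum model of toluene, at B3LYP-D3(BJ)/def2-SVP, in electronic energy: the two values count as about the same; the barrier, counted from the separated molecules, moves by 0.0 kcal/mol on the way from the gas phase into the SMD (solvation model based on density) continuum model of toluene, at B3LYP-D3(BJ)/def2-SVP, in electronic energy: the two values count as about the same.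

The path leads on to the product ring. The step has a reaction energy of -35.1 kcal/mol in electronic energy between the minima at the two ends of the path at B3LYP-D3(BJ)/def2-SVP in the gas phase. The path closes with a reaction energy of -41.1 kcal/mol in electronic energy between the minima at the two ends of the path at ωB97M-V/def2-TZVP//B3LYP-D3(BJ)/def2-SVP in the gas phase. The two sides also show a reaction energy of -46.9 kcal/mol in electronic energy between the separate, relaxed molecules of the two sides at ωB97M-V/def2-TZVP//B3LYP-D3(BJ)/def2-SVP in the gas phase. The blind forecast of -38.0 kcal/mol for the reaction energy in electronic energy between the separate, relaxed molecules of the two sides at ωB97M-V/def2-TZVP//B3LYP-D3(BJ)/def2-SVP in the gas phase lies 8.9 kcal/mol over the calculated value.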